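Bonds to track in `c1cc(/[CH:3]=[CH:4]/[CH2:8][SiH3:2])ccn1>>c1cc([C@@H:3]([SiH3:2])[CH:4]=[CH2:8])ccn1`: Si2-C3 forms and Si2-C8 breaks. Reading the drawing: the reactant has a silyl group on the methylene carbon C8, C8 is joined to C4, and C4 is double-bonded to C3. C3 carries the pyridine ring, a six-membered ring with one nitrogen, attached at the ring carbon opposite that nitrogen. The ring is drawn alike on both sides, and its nitrogen takes no part in the drawn change.

In the product the silyl group stands on C3, which now carries silicon, hydrogen, the ring and the vinyl group. Si2 has one bond to carbon on each side of the arrow, and Si2 keeps its three hydrogens. Its carbon partner changes from C8 to C3, two atoms along the chain. The chain itself keeps its three carbons, C8, C4 and C3. C8-C4 rises to a double bond, and C4-C3 drops to a single bond, so C8 ends up as the methylene end of an alkene.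

As drawn, from left to right, this step is a 1,3-silyl shift of an allylsilane.

Conventions for these notes: what follows is electronic energy at B3LYP-D3(BJ)/def2-SVP in the gas phase wherever nothing else is named, with each barrier counted from the minimum at the reactant end of the path. The bond orders are of Wiberg's kind, in the IAO basis and the charges are IAO charges. The path runs in one stage.

Now follow Si2 along the path, watching its contacts to C8 and C3. At 25% of the stretch of the path in which the bonds change the electronic energy at B3LYP-D3(BJ)/def2-SVP in the gas phase is 34.7 kcal/mol above the minimum at the reactant end of the path, with Si2-C3 at 2.59 Å (bond order 0.07), Si2-C8 at 2.11 Å (0.63).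

Where does the transition state lie? The transition state comes at 53% of the stretch of the path in which the bonds change. And how far have the bond changes come there? Judged by how far the bond changes have come at the transition state, 52% on average (under 40% early, over 60% late), the transition state is central; the per cent of the stretch says where it lies on the way, which is another measure.

How high is that saddle point? The climb comes out as a barrier of 47.2 kcal/mol in electronic energy above the minimum at the reactant end of the path at B3LYP-D3(BJ)/def2-SVP in the gas phase. Right next to it goes a barrier of 46.3 kcal/mol in electronic energy above the minimum at the reactant end of the path at ωB97M-V/def2-TZVP//B3LYP-D3(BJ)/def2-SVP in the gas phase.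

Which of the two silicon bonds has moved on further at the saddle point? At the transition state, Si2-C8 is further along than Si2-C3.

Do Si2-C3 and Si2-C8 change together or one after the other? Along the path Si2-C3 lags behind Si2-C8.

At which points of the path does each bond reach the midpoint of its change? Si2-C8 reaches half of its change at 36% of the stretch of the path in which the bonds change, and Si2-C3 reaches half of its change at 67% of that stretch.

Look again at Si2 and its two carbons, C8 and C3, on the other side of the saddle point. At 75% of the stretch of the path in which the bonds change the electronic energy at B3LYP-D3(BJ)/def2-SVP in the gas phase is 39.2 kcal/mol above the minimum at the reactant end of the path, with Si2-C3 at 2.13 Å (bond order 0.57), Si2-C8 at 2.61 Å (0.07).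

The point at 75% of that stretch is not the path's end: its energy stands 33.0 kcal/mol above the minimum at the product end of the path. The step carries a reaction energy in electronic energy between the minima at the two ends of the path at B3LYP-D3(BJ)/def2-SVP in the gas phase that comes to 6.2 kcal/mol.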